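The forecaster's first thought on seeing `Brc1ccc(-c2ccc([C:6]3=[CH:5][C:3](=[O:10])[C:4](=[O:8])[O:7]3)cc2)cc1>>Brc1ccc(-c2ccc([C:6]([CH:5]=[C:3]=[O:10])=[O:7])cc2)cc1.[C-:4]#[O+:8]` went to the ring carbon C4. The step drawn here, read from left to right, is a loss of carbon monoxide from a furan-2,3-dione to an alpha-oxoketene. The drawn reactant has a ring of five atoms. C3 and C4 are neighbouring carbonyl carbons, C4 carries O8, and O7 links C4 to C6, which bears the bromobiphenyl group. C4 leaves with O8 as carbon monoxide, so C4-C3 and O7-C4 both break. O7-C6 rises to a double bond, C3-C5 rises to a double bond, C4-O8 rises to a triple bond, and C5-C6 drops to a single bond.

The forecaster reasoned that this ring would need strong heating to give up C4, and it judged the barrier on that thought. The forecaster reasoned that the bond between the adjacent carbonyl carbons C4 and C3 was the weaker one and mistook it for the more polarised one, which is in fact O7-C4, and it pictured C4-C3 stretched the more at the transition state. O7-C4 should stretch less from its ester length. With both bonds long and the ketene only partly built, the transition state was expected to sit roughly midway along the path.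

Now to the computed saddle point, a structure with a single imaginary frequency of 257i cm-1. Take the bond between the two carbonyl carbons, where the optimised structures give a C4-C3 distance of 1.56 Å at the reactant end of the path and a C4-C3 distance of 2.08 Å at the transition state. The forecast of 2.00 Å for C4-C3 came out 0.08 Å too short, which counts as a hit. The ring carbon-oxygen bond shows an O7-C4 distance of 1.39 Å at the reactant end of the path and an O7-C4 distance of 2.07 Å at the transition state. On this distance, the forecast of 1.75 Å for O7-C4 came out 0.32 Å too short.

For the bonding itself, bond orders are Wiberg bond orders in the IAO basis and charges are IAO charges, at B3LYP-D3(BJ)/def2-SVP. The saddle point has O7-C4 with a bond order of 0.25 at the transition state and C4-C3 with a bond order of 0.35. Elsewhere in the ring the same structure has O7-C6 with a bond order of 1.55, C3-C5 with a bond order of 1.45 and C5-C6 with a bond order of 1.20. Outside the ring stand C4-O8 with a bond order of 2.39 and O10-C3 with a bond order of 1.95. O7-C4 stands at 76% of its change in bond order, and C4-C3 stands at 60% of its change in bond order. The two breaking bonds have made 68% of their change in bond order on average, with a synchronicity of 0.88 at the transition state. As for the look of the saddle point, the blind forecast that the transition state would be central does not hold: the transition state is late.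

Three ring atoms carry charges worth a look. At the expelled carbon the structures show C4 with a charge of 0.47 e at the reactant end of the path and C4 with a charge of 0.27 e at the transition state. The neighbouring carbon has C3 with a charge of 0.29 e at the reactant end of the path and C3 with a charge of 0.43 e at the transition state. The ring oxygen has O7 with a charge of -0.32 e at the reactant end of the path and O7 with a charge of -0.42 e at the transition state.

That leaves the energy of the step, and here barriers are counted from the minimum at the reactant end of the path; unless something else is named they are given in electronic energy with zero-point energy, in the gas phase, at M06-2X/def2-TZVP//B3LYP-D3(BJ)/def2-SVP. The two ends of the path are separated by a 9.7 kcal/mol reaction energy in electronic energy with zero-point energy between the minima at the two ends of the path at M06-2X/def2-TZVP//B3LYP-D3(BJ)/def2-SVP in the gas phase. For the medium, going from the gas phase to the SMD (solvation model based on density) continuum model of acetonitrile at B3LYP-D3(BJ)/def2-SVP, in electronic energy, raises the barrier, counted from the reactant at its lowest located minimum, by 4.8 kcal/mol. Going from the gas phase to the SMD (solvation model based on density) continuum model of toluene at B3LYP-D3(BJ)/def2-SVP, in electronic energy, raises the barrier, counted from the reactant at its lowest located minimum, by 3.1 kcal/mol. Now the height of the climb itself. With the saddle point and the minima on both sides kept as optimised at B3LYP-D3(BJ)/def2-SVP, the barrier in electronic energy with zero-point energy above the minimum at the reactant end of the path in the gas phase comes to 25.8 kcal/mol at B3LYP-D3(BJ)/def2-SVP, 22.8 kcal/mol at B3LYP-D3(BJ)/def2-TZVP, 32.1 kcal/mol at PBE0-D3(BJ)/def2-SVP, 27.4 kcal/mol at ωB97X-D/def2-TZVP and 26.7 kcal/mol at M06-2X/def2-TZVP. The blind forecast of 31.0 kcal/mol for the barrier in electronic energy with zero-point energy above the minimum at the reactant end of the path at M06-2X/def2-TZVP//B3LYP-D3(BJ)/def2-SVP in the gas phase came out 4.3 kcal/mol too high.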